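The reacting atoms of `CN(C)C(=O)[C@@:5](C)([CH3:6])[O:8][CH:7]=[O:4]` and their groups can be read off the drawing. C5 carries four substituents: the carbonyl carbon of a dimethylamide group, an unlabelled methyl group, the methyl carbon C6 and the ester oxygen O8. It bears no hydrogen. C6 holds three hydrogens, and one of them is named H6. O8 links C5 to C7, a formyl carbon with one hydrogen and a double bond to O4. The step as drawn is `CN(C)C(=O)[C@@:5](C)([CH3:6])[O:8][CH:7]=[O:4]>>CN(C)C(=O)[C:5](C)=[CH2:6].[O:8]=[CH:7][OH:4]`. As drawn, from left to right, this step is an ester pyrolysis (syn elimination of an acid from a carboxylic or carbonic ester).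

One molecule gives two, `[CH2:6]=[C:5](C)C(=O)N(C)C` and `[O:8]=[CH:7][OH:4]`. The H6-C6 bond breaks and the H6-O4 bond forms, so H6 passes from a methyl carbon to the formyl oxygen. The C5-O8 bond breaks as well, and this parts the formyl unit from the carbon skeleton of the amide. C6-C5 rises to a double bond, which leaves C5 with three neighbours and makes C6 a terminal methylene carbon with two hydrogens. On the formyl unit O8-C7 rises to a double bond and C7-O4 drops to a single bond. The two oxygens thus trade roles: O8 is now the carbonyl oxygen of formic acid, and O4 is its hydroxyl oxygen, bearing the former H6. The hydrogen on C7 stays in place, and the dimethylamide group and the unlabelled methyl group have no bond among those that change. At the saddle point the reacting atoms form a ring of six atoms: H6, C6, C5, O8, C7 and O4.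

Both barriers are electronic energies in the gas phase, counted from the reactant at its lowest located minimum, on geometries from B3LYP-D3(BJ)/def2-SVP. The barrier of this step: 40.8 kcal/mol at B3LYP-D3(BJ)/def2-SVP; 39.5 kcal/mol at B3LYP-D3(BJ)/def2-TZVP; the move, -1.3 kcal/mol. Eight of ten of the 151 steps of its class computed alike show a move between -1.7 kcal/mol and 0.0 kcal/mol, with a median of -1.1 kcal/mol: this step lies inside that span. In eight of ten or more of these steps the class's median, added to the barrier at B3LYP-D3(BJ)/def2-SVP, gave the barrier at B3LYP-D3(BJ)/def2-TZVP to within 1.1 kcal/mol: on a next step of the class computed alike allow for that much. For this step the sum is 39.7 kcal/mol and the barrier at B3LYP-D3(BJ)/def2-TZVP 39.5 kcal/mol: 0.2 kcal/mol apart, within the allowance; with nothing added the two barriers lie 1.3 kcal/mol apart; this step is one of the 151 steps counted.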